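`COC(=O)[C:7]1=[C:1](c2ccccc2)[CH2:5][S:6](=O)(=O)[CH2:8]1`

The reactant holds a five-membered ring. In it, S6 carries two oxygens and is bonded to the methylene carbons C5 and C8. C1 bears a phenyl group and C7 bears a methyl ester, and these two carbons share the ring double bond. The phenyl group therefore stands one atom away from C5, and the ester stands one atom away from C8. The step as drawn is `COC(=O)[C:7]1=[C:1](c2ccccc2)[CH2:5][S:6](=O)(=O)[CH2:8]1>>COC(=O)[C:7]([C:1](c1ccccc1)=[CH2:5])=[CH2:8].O=[S:6]=O`.

The step drawn here, read from left to right, is a cheletropic loss of sulfur dioxide from a 3-sulfolene to a diene.

Two bonds break, C5-S6 and C8-S6. In the drawn diene, C1-C7 drops to a single bond. C5-C1 rises to a double bond, and so does C7-C8.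

The forecaster reasoned that both carbon-sulfur bonds would stretch in one motion through a single transition state, so the path should run in one stage. The forecaster expected C8-S6 to run ahead of C5-S6. Breaking C8-S6 first would place developing allylic character across C8, C7 and C1, and the phenyl group on C1 should delocalize that character. Breaking C5-S6 first would lean on the ester at C7, which should help less. The forecaster argued that the strength of the carbon-sulfur bonds would set the demand of the climb, and that the phenyl and ester groups should lower it by conjugating with the emerging diene. The forecaster reasoned that the products would lie above the reactant in electronic energy, so the transition state should be central.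

The level is B3LYP-D3(BJ)/def2-SVP in the gas phase and the energies are given in electronic energy, unless something else is named; a barrier is counted from the minimum at the reactant end of the path. The charges are IAO charges and the bond orders are of Wiberg's kind, in the IAO basis.

Look at S6 and its bonds to C5 and C8: at 1% of the stretch of the path in which the bonds change the electronic energy at B3LYP-D3(BJ)/def2-SVP in the gas phase is 5.4 kcal/mol above the minimum at the reactant end of the path, with C5-S6 at 1.87 Å (bond order 0.70), C8-S6 at 1.87 Å (0.71).

Where does the transition state lie? The transition state lies at 52% of the stretch of the path in which the bonds change. As for the position of that saddle point in terms of bond change, the blind forecast that the transition state would be central holds: the two breaking bonds have made 56% of their change in bond order at the transition state, on average: by that measure (under 40% early, over 60% late) it is central; where it lies on the way, in per cent of the stretch, is another measure.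

The height of that saddle point comes out as a barrier in electronic energy above the minimum at the reactant end of the path at ωB97M-V/def2-TZVP//B3LYP-D3(BJ)/def2-SVP in the gas phase that comes to 33.5 kcal/mol. Beside it stands a barrier in electronic energy above the minimum at the reactant end of the path at B3LYP-D3(BJ)/def2-SVP in the gas phase that comes to 19.8 kcal/mol. The blind forecast of 31.0 kcal/mol for the barrier in electronic energy above the minimum at the reactant end of the path at B3LYP-D3(BJ)/def2-SVP in the gas phase came out 11.2 kcal/mol too high.

Do C5-S6 and C8-S6 change one after the other? The blind forecast that C8-S6 would change before C5-S6 along the path does not hold: along the path C8-S6 and C5-S6 change together. In the calculation, C8-S6 reaches half of its change at 47% of the stretch of the path in which the bonds change, and C5-S6 reaches half of its change at 49% of that stretch. The blind forecast that the path would run in one stage holds: along the path the bonds change in one stage.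

Turning again to the bonds at S6, at 98% of the stretch of the path in which the bonds change the electronic energy at B3LYP-D3(BJ)/def2-SVP in the gas phase is 10.3 kcal/mol above the minimum at the reactant end of the path, with C5-S6 at 2.77 Å (bond order 0.08), C8-S6 at 2.83 Å (0.06). At 98% of that stretch the path is not yet at its end: the energy there lies 11.2 kcal/mol above the minimum at the product end of the path. The step has a reaction energy of -0.9 kcal/mol in electronic energy between the minima at the two ends of the path at B3LYP-D3(BJ)/def2-SVP in the gas phase. The def2-SVP basis is too small for the bonds of oxidised sulfur. On the same geometries the more reliable ωB97M-V/def2-TZVP gives this step a reaction energy of +12.2 kcal/mol. In electronic energy the step is therefore uphill, not downhill.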